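The one bond to be made in `C/[CH:8]=[CH:1]/[CH:3]=[CH:5]\[C:7](Oc1ccccc1)=[C:9]=O>>C[C@H:8]1[CH:1]=[CH:3][CH:5]=[C:7](Oc2ccccc2)[C:9]1=O` is C9-C8, which joins the methyl-bearing end of the carbon chain to the central carbon of the ketene unit, and no bond has to be broken outright. The reactant is an open chain of six carbon atoms, running C8, C1, C3, C5, C7, C9, with C9 also doubly bonded to an oxygen atom. C8 bears a methyl group and one hydrogen. C1, C3 and C5 bear one hydrogen each. C7 bears a phenoxy group, attached through its oxygen atom, and C9 carries nothing beyond its oxygen and its link to C7. The methyl group and C3 are drawn trans across C1-C8, and C1 and C7 are drawn cis across C5-C3. Along the chain, the remaining changes alternate: C1-C8 drops to a single bond, C3-C1 rises to a double bond, C5-C3 drops to a single bond, C7-C5 rises to a double bond, and C9-C7 drops to a single bond. The product is a cyclic ketone with a six-membered ring of carbon atoms. In it, C9 is the carbonyl carbon, bonded to C7 and C8, and C8 is a saturated stereocentre that bears the methyl group and one hydrogen. Of this reaction's class 33 reactions are computed by us and summarised on a card (the numbers of one class's reactions, counted together); each is, as drawn, a six-electron ring closure of a dienylketene to a cyclohexa-2,4-dienone; these reactions all start from a dienylketene with an (E) methyl group on the diene's end carbon and a group on the ketene's outer carbon. The level is ωB97M-V/def2-TZVP//B3LYP-D3(BJ)/def2-SVP in the gas phase, the energies are electronic, and a barrier counts from the minimum at the reactant end of the path. The barriers on the card centre on a median of 8.9 kcal/mol and, for eight of ten, stay between 4.7 kcal/mol and 10.9 kcal/mol. Estimating each member by the median of all the others gives a mean absolute error of 1.6 kcal/mol, and 67% of the members come out within two kcal/mol. Left out in its turn, this reaction is given 9.0 kcal/mol. Computed, this reaction's barrier comes to 4.6 kcal/mol. This barrier lies at the lower edge of the span in which eight of ten of the card's barriers lie, within 0.1 kcal/mol of that end. The estimate came out 4.4 kcal/mol too high, a miss larger than the card's mean error of 1.6 kcal/mol. At the saddle point, C9-C8: between 2.16 Å and 2.32 Å in eight of ten of the card's reactions, 2.23 Å by the card's estimate, 2.32 Å in the calculation.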